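Which bonds have to be made and which broken in `COC(=O)[CH:1]=[N+:6]=[N-:5].CC[CH:3]=[S:2]>>CC[C@H:3]1[N:5]=[N:6][C@H:1](C(=O)OC)[S:2]1`? As drawn, from left to right, this step is a 1,3-dipolar cycloaddition of a diazo compound to a thiocarbonyl group. Two bonds form, C1-S2 and N5-C3, and no pair of atoms comes apart altogether. What becomes of the double bonds at the reacting atoms? C1-N6 drops to a single bond, and S2-C3 drops to a single bond. What are you starting from? One molecule is a diazo compound, `COC(=O)[CH:1]=[N+:6]=[N-:5]`: C1 carries one hydrogen and a methyl ester group and is bonded to N6, the central nitrogen with the formal positive charge, while N5 at the end bears the formal negative charge. The other molecule, `CC[CH:3]=[S:2]`, is a thioaldehyde: C3 carries one hydrogen and an ethyl group and is double-bonded to S2. What do you get? In `CC[C@H:3]1[N:5]=[N:6][C@H:1](C(=O)OC)[S:2]1` both formal charges are gone and a ring of five atoms is closed, running S2, C1, N6, N5, C3 and back to S2. N5 and N6 are joined by a double bond in that ring. C1 and C3 are both stereocentres, each with its configuration drawn. As its zero a barrier has the separated molecules; one level serves throughout, B3LYP-D3(BJ)/def2-SVP, and the energies are electronic; nothing was optimised in a solvent model: the gas-phase geometries are kept, and the energy in such a model is computed on them as they are. This step's barrier is 4.9 kcal/mol in the gas phase and 6.1 kcal/mol in a conductor-like polarizable continuum model of acetonitrile: the change of medium shifts the barrier by +1.2 kcal/mol. In the class as counted, 46 steps, the median shift of the barrier is +1.8 kcal/mol; eight of ten lie between +0.8 kcal/mol and +2.6 kcal/mol; this step is one of the counted; it lies within that span. For a further step that belongs to this class, the class's rule gives that step's barrier in the conductor-like model of acetonitrile as the one in the gas phase plus 1.8 kcal/mol, the margin being 1.0 kcal/mol, the span's greatest distance from the median; the margin takes up the spread of the shift: how near a continuum model comes to a real solvent is another matter; more than half of the median shift is margin here (1.0 kcal/mol of 1.8 kcal/mol): the direction carries to a further step, the size much less so. Taking this step as the case, 4.9 kcal/mol plus 1.8 kcal/mol is 6.7 kcal/mol; the barrier computed in the conductor-like model of acetonitrile is 6.1 kcal/mol; the gap, 0.6 kcal/mol, lies inside the margin; had nothing been added, 1.2 kcal/mol would lie between the two.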